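`CC(=O)[C:2]([CH-:8][N+:9]#[C:3]C)=[C:5](C)[CH3:1]>>CC(=O)/[C:2](=[CH:8]/[N:9]=[CH:3]/C)[C:5](C)=[CH2:1]`

`C[C:3]#[N+:9][CH-:8][C:2](Oc1ccccc1)=[C:5](C)[CH3:1]>>C/[CH:3]=[N:9]/[CH:8]=[C:2](/Oc1ccccc1)[C:5](C)=[CH2:1]`

Read from left to right, both reactions drawn here are of one class: each is a [1,6] shift of hydrogen from a methyl group, cis to the dipole on the far carbon of the vinyl group, to the nitrile carbon of a C-vinyl nitrile ylide, giving a 2-azatriene.

Single change between the two: C2 carries an acetyl group in the acetyl member and a phenoxy group in the phenoxy member, bonded through its carbonyl carbon in the one and through oxygen in the other. Everything else is drawn alike. Each reactant is a nitrile ylide built on a six-atom chain: C1, C5, C2, C8, N9, C3. C1 is a methyl carbon on C5, and C5 holds a second methyl group as well. C5 and C2 share a double bond. C8 is a CH with the formal negative charge, N9 has the formal positive charge, and C3 is triple-bonded to N9 and has a methyl group of its own.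

In both members H1 moves from C1 to C3: H1-C1 breaks and H1-C3 forms. C1-C5 rises to a double bond, C2-C8 rises to a double bond, and C5-C2 drops to a single bond. The triple bond at C3 is drawn as a double bond in the products, and the formal charges are gone.

The changed group stands on C2, an inner atom of the chain, two bonds from C1 and three from C3. C2 forms no bond to H1 and breaks none. Each product has a methylene end at C1, and C3 holds the former H1 and its methyl group.

No lower barrier is named where the two lie within 1.0 kcal/mol; every barrier below is an electronic energy at B3LYP-D3(BJ)/def2-SVP; each structure is the one optimised in the gas phase, with the solvent model added by a single-point calculation; both members' barriers are counted from the reactant at its lowest located minimum.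

In the gas phase the barrier is 8.6 kcal/mol for the acetyl member and 13.4 kcal/mol for the phenoxy member; between the two lies a gap of 4.8 kcal/mol, the acetyl member being the lower.

For the acetyl member the barrier in a conductor-like polarizable continuum model of toluene is 8.9 kcal/mol, for the phenoxy member it is 14.0 kcal/mol; the gap is 5.1 kcal/mol, and the lower barrier is the acetyl member's.

The acetyl member's barrier moves by +0.3 kcal/mol from the gas phase to the conductor-like model of toluene, the phenoxy member's by +0.6 kcal/mol; the gap, the phenoxy member's barrier less the acetyl member's, goes from +4.8 kcal/mol to +5.1 kcal/mol: a move of 0.3 kcal/mol.

Over 162 counted pairs, made of 148 reactions of this class, 0.6 kcal/mol is the median size of a barrier's move and 0.1 kcal/mol that of a gap's; eight of ten gaps move by 0.3 kcal/mol or less; 55 of the pairs have a gap that is called in the gas phase: in the conductor-like model of toluene the order is kept in 50 of these, turned round in none and too close to call in 5; this pair is one of those counted.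

Should a further pair of this class come up, the gap in the gas phase carries over to the conductor-like model of toluene as it is, within 0.3 kcal/mol in eight cases of ten; against a gap's 0.1 kcal/mol, a barrier's own median move is 0.6 kcal/mol: twice as much or more; none of these numbers says how accurate the continuum model is.

The gap of this pair moves by 0.3 kcal/mol, which lies within the 0.3 kcal/mol that covers eight cases of ten; the pair's order holds: the acetyl member has the lower barrier in the gas phase and in the conductor-like model of toluene.

How often such an estimate holds was counted on some computed cases of the class; for further cases it may hold less often.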